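Exam question: follow the step `CCOc1cccc[n:8]1.C1CC1[CH2:4][Br:9]>>CCOc1cccc[n+:8]1[CH2:4]C1CC1.[Br-:9]` from the reactant end to the product end, locate its transition state and give its barrier.

Answer: start with the structures as drawn. The molecule `CCOc1cccc[n:8]1` is a six-membered ring with one nitrogen, N8, and five carbons. The oxygen of an ethoxy group is bonded to the ring carbon next to N8, so this group sits on a neighbour of the reacting nitrogen. The other ring neighbour of N8 carries a hydrogen, as do the three remaining ring carbons. The molecule `[Br:9][CH2:4]C1CC1` has its reacting centre at C4, a methylene carbon. C4 is bonded to Br9 and to one carbon of a three-membered carbon ring, so that ring is the group next to the reacting carbon.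

Setting the two sides of the reaction against each other gives the bonds that change: N8-C4 forms and C4-Br9 breaks. The ethoxy group and the three-membered ring stay as drawn. In `CCOc1cccc[n+:8]1[CH2:4]C1CC1`, N8 carries a formal positive charge and is bonded to three atoms, with C4 and the ethoxy-bearing carbon both as its neighbours. Br9 ends up as the free ion `[Br-]`. Two neutral molecules thus give a cation and an anion.

As drawn, from left to right, this step is a Menshutkin-type alkylation of an azine at nitrogen by an alkyl halide. Along the path the bonds change in one stage.

The drawn structures name the bonds; the heights and distances along the path have to come from the calculation. On the energies, what follows is electronic energy at B3LYP-D3(BJ)/ma-def2-SVP (with p functions on hydrogen) in a conductor-like polarizable continuum model of acetonitrile wherever nothing else is named, with each barrier counted from the complex of the two partners; the geometries were optimised in that medium too. On the bonds, by bond order is meant the Wiberg bond order in the IAO basis, by charge the IAO charge.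

Take N8-C4 and C4-Br9: 1% into the stretch of the path in which the bonds change, the electronic energy at B3LYP-D3(BJ)/ma-def2-SVP (with p functions on hydrogen) in a conductor-like polarizable continuum model of acetonitrile stands at 6.9 kcal/mol above the complex of the two partners; N8-C4 is 2.81 Å long (bond order 0.03), C4-Br9 is 2.12 Å long (0.85).

Where does the transition state lie? The transition state lies at 43% of the stretch of the path in which the bonds change.

How high is the barrier? The calculation gives a barrier of 14.1 kcal/mol in electronic energy above the complex of the two partners at B3LYP-D3(BJ)/ma-def2-SVP (with p functions on hydrogen) in a conductor-like polarizable continuum model of acetonitrile. Beside it stands a barrier of 19.2 kcal/mol in electronic energy above the complex of the two partners at ωB97M-V/def2-TZVP//B3LYP-D3(BJ)/ma-def2-SVP (with p functions on hydrogen) in a conductor-like polarizable continuum model of acetonitrile.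

How far have the bond changes come at the transition state? Judged by how far the bond changes have come at the transition state, 39% on average (under 40% early, over 60% late), the transition state is early; the per cent of the stretch says where it lies on the way, which is another measure.

Return now to N8-C4 and C4-Br9: 75% into the stretch of the path in which the bonds change, the electronic energy at B3LYP-D3(BJ)/ma-def2-SVP (with p functions on hydrogen) in a conductor-like polarizable continuum model of acetonitrile stands at 6.6 kcal/mol above the complex of the two partners; N8-C4 is 1.95 Å long (bond order 0.59), C4-Br9 is 2.97 Å long (0.09). The point at 75% of that stretch is not the path's end: its energy stands 27.2 kcal/mol above the minimum at the product end of the path. The step as a whole has a -20.6 kcal/mol reaction energy in electronic energy between the minima at the two ends of the path at B3LYP-D3(BJ)/ma-def2-SVP (with p functions on hydrogen) in a conductor-like polarizable continuum model of acetonitrile.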